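Notes to self on the boat path of this rearrangement. What the forecaster could see: the reactant `CNC(=O)[C@@H:5]([O:1][CH:3]=[CH2:2])[CH:9]=[CH2:7]`, the product `CNC(=O)/[CH:5]=[CH:9]/[CH2:7][CH2:2][CH:3]=[O:1]`, the list of bonds that change, the boat shape of the ring of six reacting atoms, with the amide carbonyl s-cis to the developing C5-C9 double bond, and the level and medium. What it could not see: any energy, any length, any bond order.

Reading the structures myself. O1 carries the vinyl group C3, C2 on one side and sits on C5 on the other. C5 also bears the N-methyl amide group and the vinyl group C9, C7. O1-C5 breaks and C2-C7 forms. C3-O1 rises to a double bond, C5-C9 rises to a double bond, C2-C3 drops to a single bond, C9-C7 drops to a single bond. The product is an aldehyde whose new double bond stands next to the amide carbonyl.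

Now the forecast. The forecaster reasoned that the allyl side would carry some positive charge at the saddle point. It reasoned that the amide carbonyl on C5 should resist this, which should stiffen the climb and should keep the oxygen-carbon cleavage from running away from the carbon-carbon closure. The forecaster thought that the emerging conjugation of the new double bond with the amide would give some stabilisation back. It expected the two effects to cancel roughly, so it expected a chair barrier like that of the unsubstituted parent ether. The forecaster argued that the boat would force eclipsing across the ring, which should add a penalty on top of the chair value. For the geometry it expected a fairly synchronous saddle point, with a long forming bond and a stretched breaking bond. The forecaster judged that neither bond would dominate, so it guessed a central transition state.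

On to the optimised saddle point, geometry before energy. The forming bond appears as C2-C7 at 2.54 Å at the transition state, against C2-C7 at 1.53 Å at the product end of the path. The blind forecast of 2.25 Å for C2-C7 at the transition state was 0.29 Å too short. The breaking bond starts with O1-C5 at 1.42 Å at the reactant end of the path, and the saddle point has O1-C5 at 2.03 Å at the transition state. For this second distance, the forecast of 1.95 Å for O1-C5 was 0.08 Å too short, which counts as a hit. The structure has a single imaginary frequency of 342i cm-1, and in that mode C2-C7 makes up 50% of the stretching of the two forming and breaking bonds in the imaginary mode.

Next question: how high is the climb? Convention for my energies: barriers are counted from the reactant at its lowest located minimum; unless something else is named they are given in electronic energy, in the gas phase, at PBE0-D3(BJ)/def2-TZVP//B3LYP-D3(BJ)/def2-SVP. The calculation gives a 32.6 kcal/mol barrier in electronic energy above the reactant at its lowest located minimum at PBE0-D3(BJ)/def2-TZVP//B3LYP-D3(BJ)/def2-SVP in the gas phase. On that number, the blind forecast of 35.0 kcal/mol for the barrier in electronic energy above the reactant at its lowest located minimum at PBE0-D3(BJ)/def2-TZVP//B3LYP-D3(BJ)/def2-SVP in the gas phase was 2.4 kcal/mol too high. For the whole step I also note a -19.6 kcal/mol reaction energy in electronic energy between the separate, relaxed molecules of the two sides at PBE0-D3(BJ)/def2-TZVP//B3LYP-D3(BJ)/def2-SVP in the gas phase.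

Remaining question: how far have the bonds come at the top? A definition to keep straight: by bond order is meant the Wiberg bond order in the IAO basis, by charge the IAO charge, at B3LYP-D3(BJ)/def2-SVP. The two sigma bonds show a C2-C7 bond order of 0.24 at the transition state and an O1-C5 bond order of 0.36. Counted as progress, C2-C7 has covered 24% of the way to its product bond order, while O1-C5 has covered 62% of the way to its product bond order. By this measure, the saddle point is less synchronous than the forecaster expected. At the transition state, O1-C5 is further along than C2-C7, and along the path the bonds change in one stage. The four pi-type bonds come out with a C3-O1 bond order of 1.39 at the transition state, a C5-C9 bond order of 1.36 and a C2-C3 bond order of 1.55, plus a C9-C7 bond order of 1.59. Charge on the oxygen, worth keeping as a pair: -0.34 e on O1 at the reactant end of the path and -0.46 e on O1 at the transition state. Averaging the sigma bonds, on average the two forming and breaking bonds stand at 43% of their change in bond order. Where that places the saddle point along the path: the blind forecast that the transition state would be central holds: this is a central transition state.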